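The bonds at stake in `C[Si](C)(C)Oc1cc[n:2][c:8]([N:1]=[N+:5]=[N-:7])c1>>C[Si](C)(C)Oc1cc[n:2]2[c:8](c1)[n:1][n:5][n:7]2` are N2-N7, which has to be made, and C8-N1 and N5-N7, which change in order; none has to be broken outright. The step drawn here, read from left to right, is an azide-tetrazole ring closure. The reactant, `C[Si](C)(C)Oc1cc[n:2][c:8]([N:1]=[N+:5]=[N-:7])c1`, is a pyridine that carries an azido group and a trimethylsilyloxy group. The ring nitrogen of this pyridine is N2, and its neighbour C8 is the ring carbon that bears the azido group. Along that group the atoms run N1, N5, N7: N1 is bonded to C8, N5 is the central nitrogen with a formal positive charge, and N7 is the terminal nitrogen with a formal negative charge. As drawn, N2 carries no substituent and has two ring neighbours, C8 and a ring carbon bearing hydrogen. C8 has three neighbours: N2, N1 and a ring carbon bearing hydrogen. The atoms thus form a chain N2, C8, N1, N5, N7, with N2 at one end and N7 at the other. The new bond N2-N7 joins these two ends. With N2-N7 formed, N7 has two neighbours, N5 and N2, and N2 has three. C8-N1, drawn as a single bond in the azide, gains double-bond character in the product, where it lies inside the new ring. N5-N7 remains in the product as a bond between ring atoms. The formal charges on N5 and N7 are absent from the product as drawn. The product, `C[Si](C)(C)Oc1cc[n:2]2[n:7][n:5][n:1][c:8]2c1`, is a fused bicycle. Its new ring is a tetrazole ring of five atoms, four of them nitrogen and one carbon, fused to the six-membered ring of the starting pyridine. The atoms shared by the two rings are N2 and C8. The oxygen of the trimethylsilyloxy group is attached to a ring carbon three ring bonds from N2 and two ring bonds from C8. The ring carbon between that position and C8 bears hydrogen. This oxygen and its silicon, with three methyl groups, appear unchanged on both sides of the arrow. Reactant and product are isomers, so the step adds and removes no atom. At B3LYP-D3(BJ)/def2-SVP in the gas phase: electronic energies, counted from the minimum at the reactant end of the path; a bond's progress is the share made of its change in Wiberg bond order between the path's two ends. This step's barrier is 20.1 kcal/mol and its reaction energy +1.5 kcal/mol. At the saddle point N2-N7 measures 1.99 Å (bond order 0.44). There the forming bond has come 37% of its way; in its class, 382 steps computed alike, the median is 36% and eight of ten lie between 23% and 39%: this step lies inside that span. Up to a reaction energy of +0.9 kcal/mol, their median, these steps make up the half with the lower reaction energies, with saddle points at a median of 25%; the other half at 38%: in this class the bonds have come less far at the saddle points of the steps with the lower reaction energies; this step is of the half with the higher reaction energies. Beside two other classes computed alike, from the most downhill on, each with its median reaction energy and the median of how far the bonds have come at its saddle points: 45 steps of the kind an addition of a singlet carbene to an alkyne (a cyclopropene forms): -66.8 kcal/mol, 26%; 142 steps of the kind a loss of carbon dioxide from a beta-lactone ([2+2] cycloreversion to an alkene): -14.7 kcal/mol, 59%; this step's own class, 382 steps: +0.9 kcal/mol, 36%. B3LYP-D3(BJ)/def2-SVP puts this step's reaction energy too high: on the same geometries ωB97M-V/def2-TZVP gives -4.1 kcal/mol. In electronic energy the step is therefore downhill, not uphill. At ωB97M-V/def2-TZVP the median reaction energy for this step's class would be about -5 kcal/mol in place of +0.9 kcal/mol, so over half of the steps counted for it are downhill, not uphill.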